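A synthetic chemist starts where the forecaster started, with a drawing. The forecaster could see the two structures, the bonds that change, the level and the medium, and it was asked for a barrier, two lengths and the look of the transition state. It could not see a single number from the calculation: no energy, no distance, no bond order. The drawing is this: `CC(C)[N:7]=[N+:2]=[N-:1].C[C:6]#[C:5]c1ccoc1>>CC(C)[n:7]1[n:2][n:1][c:6](C)[c:5]1-c1ccoc1`.

As drawn, from left to right, this step is a 1,3-dipolar cycloaddition of an azide to an alkyne.

Partner A is `CC(C)[N:7]=[N+:2]=[N-:1]`, which bears N1, N2 and N7, and partner B is `C[C:6]#[C:5]c1ccoc1`, which bears C5 and C6. Read the drawing from left to right. Partner A is a chain of three nitrogens: N7 carries the isopropyl group, N2 stands in the middle with the formal plus charge, and N1 is the bare end with the formal minus charge. Partner B has a triple bond between C5 and C6. C5 carries the furan ring and C6 carries a methyl group. The drawing pairs N7 with C5 and N1 with C6, so N7-C5 and N1-C6 are the two new bonds. The product has a five-membered ring of N7, N2, N1, C6 and C5, with the isopropyl group on N7, the furan ring on C5 and the methyl group on C6. The furan ring is drawn alike on both sides.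

The forecaster judged that both partners were unactivated. It reasoned that a methyl group and a weakly donating furan ring would give no strong push-pull pairing of frontier orbitals. It expected a slow reaction for that reason. The forecaster thought that the isopropyl group on N7 would approach the carbon with the furan ring, and that this pairing should raise the barrier somewhat. The forecaster pictured both new bonds as long at the transition state. It mistook N1 for the more nucleophilic end of the azide, which is in fact the substituted nitrogen N7, and it thought of C6 as the more open alkyne carbon. So it expected N1-C6 to be slightly shorter than N7-C5 at the transition state. The forecaster reasoned that an exothermic step would retain the reactant geometry at that point, and it judged that the transition state would be early.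

Now to the calculation, one question at a time. What does the top of the pass look like? The saddle point has a single imaginary frequency of 415i cm-1, and the path runs in one stage. Which bonds does that motion stretch? Inside that motion, N7-C5 makes up 34% of the stretching of the two forming bonds in the imaginary mode, and N1-C6 makes up 66% of the stretching of the two forming bonds in the imaginary mode.

How high is the climb? Here the level is ωB97M-V/def2-TZVP//B3LYP-D3(BJ)/def2-SVP in the gas phase, energies are told in electronic energy and a barrier is measured from the separated molecules, save where something else is named. Over the whole step the calculation has a reaction energy of -73.0 kcal/mol in electronic energy between the separate, relaxed molecules of the two sides at ωB97M-V/def2-TZVP//B3LYP-D3(BJ)/def2-SVP in the gas phase. On the geometries optimised at B3LYP-D3(BJ)/def2-SVP, the saddle point's and those of the minima on both sides, the barrier in electronic energy above the separated molecules in the gas phase comes to 14.7 kcal/mol at B3LYP-D3(BJ)/def2-SVP, 18.6 kcal/mol at B3LYP-D3(BJ)/def2-TZVP, 18.6 kcal/mol at M06-2X/6-31G(d), 19.9 kcal/mol at ωB97X-D/6-311+G(d,p) and 20.1 kcal/mol at ωB97M-V/def2-TZVP. The blind forecast of 25.0 kcal/mol for the barrier in electronic energy above the separated molecules at ωB97M-V/def2-TZVP//B3LYP-D3(BJ)/def2-SVP in the gas phase lies 4.9 kcal/mol over the calculated value.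

How far apart are the atoms of the new bonds at the top? The optimised structure has an N7-C5 distance of 2.22 Å at the transition state. The forecast of 2.30 Å for N7-C5 is 0.08 Å longer than the calculated value and counts as a hit. On the other side of the ring, the structure shows an N1-C6 distance of 2.15 Å. The forecast of 2.20 Å for N1-C6 is 0.05 Å longer than the calculated value and counts as a hit. For scale, the finished ring shows an N7-C5 distance of 1.37 Å at the product end of the path and an N1-C6 distance of 1.36 Å.

The charges are IAO charges and the bond orders are of Wiberg's kind, in the IAO basis, at B3LYP-D3(BJ)/def2-SVP. How far has the bonding come at the top of the pass? The two new bonds carry an N7-C5 bond order of 0.26 at the transition state and an N1-C6 bond order of 0.31. The bonds of the azide and the alkyne stand at an N7-N2 bond order of 1.46, an N2-N1 bond order of 2.10 and a C5-C6 bond order of 2.41. The two partners show a net charge of 0.00 e on partner A at the transition state and a net charge of 0.00 e on partner B at the transition state. Counted as progress, N7-C5 has made 21% of its change in bond order at the transition state, and N1-C6 has made 23% of its change in bond order. On average the two forming bonds stand at 22% of their change in bond order, with a synchronicity of 0.95 at the transition state. The blind forecast that the transition state would be early holds: this is an early transition state.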